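Which bonds change in the step `C[BH-:5](C)/[O+:9]=[CH:1]/Cc1cccc(F)c1>>C[B:5](C)[O:9][CH2:1]Cc1cccc(F)c1`, and where does its barrier stand among the steps of its class?

The bond to be made is H5-C1, and the bond to be broken is B5-H5. The step drawn here, read from left to right, is a hydride shift from boron to carbon in the Lewis adduct of a borane and a carbonyl compound.

The reactant `C[BH-:5](C)/[O+:9]=[CH:1]/Cc1cccc(F)c1` is the adduct of dimethylborane with an aldehyde whose carbonyl carbon is C1. Boron B5 has four bonds, to two methyl groups, to the hydrogen H5 and to the oxygen O9, and it bears a formal negative charge. O9 bears a formal positive charge and is joined to C1 by a double bond. C1 carries one hydrogen of its own and a methylene group, and that methylene group leads to a benzene ring with a fluorine meta to the chain. H5 passes from B5 to C1, and C1-O9 drops to a single bond. The product `C[B:5](C)[O:9][CH2:1]Cc1cccc(F)c1` is a neutral borinic ester. In it B5 has three bonds, to its two methyl groups and to O9, and O9 has single bonds to B5 and C1. C1 carries two hydrogens, the former H5 among them, beside the methylene group.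

A barrier is counted from the reactant at its lowest located minimum; all barriers rest on electronic energies from B3LYP-D3(BJ)/def2-SVP; a solvent model enters by single points alone, on the geometries optimised in the gas phase. For this step the calculation gives a barrier of 11.0 kcal/mol in the gas phase and of 13.8 kcal/mol in a conductor-like polarizable continuum model of acetonitrile, and the shift is +2.8 kcal/mol. Among the steps counted for the class, 257 in all, the same change of medium shifts the barrier by +2.8 kcal/mol in the median, and by +2.0 kcal/mol to +3.4 kcal/mol in eight of ten; this step, itself counted, lies within that span. With a further step of the class in view, the estimate of the barrier in the conductor-like model of acetonitrile is the value in the gas phase plus 2.8 kcal/mol, the margin being 0.8 kcal/mol, the span's greatest distance from the median; the margin is as wide as the shift scatters in the class and says nothing of a model's accuracy. For the step at hand, 11.0 kcal/mol plus 2.8 kcal/mol gives 13.8 kcal/mol, the very value computed in the conductor-like model of acetonitrile, to the tenth; with nothing added the gap would be 2.8 kcal/mol.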